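Look at what sits around the reacting atoms of this step: `C[CH:8](C)[CH2:1][NH:6][CH2:5]N>>N/[CH:5]=[NH+:6]/[CH2-:1].C[CH2:8]C`. What do you see on them? C8 is a methine carbon with two methyl groups, and it is joined to the methylene carbon C1. C1 is bonded to N6, a secondary amine nitrogen with one hydrogen of its own. On the other side of N6 stands C5, a carbon that also bears an amino group and two hydrogens, one of them H5. The reactant has no ring and no formal charge as drawn. The steps of its class are taken from two public data sets and computed anew: those in which the same pattern of bonds between the same elements forms, breaks and changes in order.

Which bonds must change? One forms and two break. Take H5: the C5-H5 bond breaks and the C8-H5 bond forms, so H5 leaves C5 and ends up on C8. The C8-C1 bond breaks in the same step, and the molecule comes apart into two. What leaves? C8, with its two methyl groups and the former H5, departs as propane. And what stays behind? A fragment with two carbons and two nitrogens, in which C5-N6 rises to a double bond. C5 now bears one hydrogen and the amino group, N6 keeps its hydrogen and carries a formal positive charge, and C1 is a methylene end with a formal negative charge. As drawn, C1-N6 is a single bond on both sides. Which atoms take part at the saddle point? There C8, H5, C5, N6 and C1 form a ring of five atoms.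

On geometries from B3LYP-D3(BJ)/def2-SVP throughout: electronic energies in the gas phase, with barriers from the minimum at the reactant end of the path. This step's barrier is 79.6 kcal/mol at B3LYP/def2-SVP and 79.5 kcal/mol at B3LYP-D3(BJ)/def2-SVP: it moves by -0.1 kcal/mol. The class's own record, 79 steps computed alike: a median move of -0.2 kcal/mol, eight of ten from -0.6 kcal/mol to +0.7 kcal/mol: this step lies inside that span. Between B3LYP/def2-SVP and B3LYP-D3(BJ)/def2-SVP the class's median move is small, -0.2 kcal/mol: on a next step of this class computed alike it is the allowance that counts: 0.9 kcal/mol around the barrier at B3LYP/def2-SVP with the median added, as in eight of ten or more of these steps. This step's own sum, 79.4 kcal/mol, misses its barrier at B3LYP-D3(BJ)/def2-SVP by 0.1 kcal/mol: within the allowance; without the median added the miss is 0.1 kcal/mol; this step is one of the 79 steps counted. With the geometries unchanged, a better level, ωB97M-V/def2-TZVP, gives this step a barrier of 88.3 kcal/mol.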